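Which bonds are made and broken when the boron-nitrogen adduct meets the aldehyde in `[BH3-:5][NH3+:4].N#Cc1ccc(C[CH:3]=[O:7])cc1>>[BH2:5][NH2:4].N#Cc1ccc(C[CH2:3][OH:7])cc1`, and how high is the barrier of this step?

H5-C3 and H4-O7 have to form, B5-H5 and H4-N4 have to break, and C3-O7 drops to a single bond. This list comes straight from the two sides of the equation. On the left, B5 carries three hydrogens, H5 among them, and a formal negative charge; N4 carries three hydrogens, H4 among them, and a formal positive charge. B5 and N4 are joined to each other, and they stay joined on the right, where each carries two hydrogens and neither carries a formal charge.

The second reactant has C3 as the carbon of an aldehyde group: C3 bears one hydrogen of its own, a double bond to O7, and a methylene group. That methylene group links C3 to a six-membered benzene ring, and the cyano group stands at the ring position opposite the side chain. No bond of the ring, the cyano group or the methylene group appears among those that change, so this whole part of the molecule comes through as drawn.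

The step therefore passes two hydrogens from one partner to the other. H5 leaves B5 and ends on C3, which then bears two hydrogens, the methylene group and O7. H4 leaves N4 and ends on O7, now the oxygen of a hydroxyl group. The aldehyde has become a primary alcohol with the same ring and cyano group, and the adduct has become the neutral boron-nitrogen compound of the right-hand side. All of this belongs to one step, with one saddle point between the complex of the two partners and the products. How high that saddle point stands is the remaining question.

No structure was relaxed in a solvent: each number there rests on single points at the gas-phase geometries and is set against the gas phase; energies are electronic, at B3LYP-D3(BJ)/def2-SVP, the barrier counted from the complex of the two partners; 0.5 kcal/mol or less counts as about the same. For this step the calculation finds a barrier of 8.3 kcal/mol in the gas phase. With the conductor-like model, acetonitrile raises the barrier by 4.2 kcal/mol; toluene raises it by 2.3 kcal/mol. With SMD, acetonitrile raises the barrier by 5.9 kcal/mol; toluene raises it by 2.6 kcal/mol. For acetonitrile SMD leaves the barrier 1.7 kcal/mol above the conductor-like model's, the larger of the two gaps between the models. The charges are IAO charges. The named atoms are H5 on boron B5, H4 on nitrogen N4, and C3 and O7 of the aldehyde group; at them B5-H5 and H4-N4 break, H5-C3 and H4-O7 form, and C3-O7 drops to a single bond. Signs aside, the named atoms bear 0.12 e less charge at the transition state than at the reactant end of the path. In every 100 steps computed alike whose named atoms bear over 0.10 e less charge, signs aside, at the transition state, acetonitrile in the conductor-like model lowers the barrier in 30, raises it in 35 and leaves it about the same in 35: this step belongs to the 35 with the higher barrier; in SMD acetonitrile raises this step's barrier.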